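`CC[c:1]1o[cH:7][cH:2][cH:6]1.O=C[C:8](Cl)=[CH2:9]>>CC[C@@:1]12O[C@@H:7]([CH:2]=[CH:6]1)[C@@:8](Cl)(C=O)[CH2:9]2`

`Cl[c:1]1o[cH:7][cH:2][cH:6]1.O=C[C:8](Cl)=[CH2:9]>>O=C[C@:8]1(Cl)[C@H:7]2O[C@:1](Cl)([CH:6]=[CH:2]2)[CH2:9]1`

Read from left to right, both reactions drawn here are of one class: each is a Diels-Alder reaction.

The one change: the ethyl member carries an ethyl group on C1 of the furan ring, and the chloro member has a chlorine atom on that same carbon. Everything else in the two drawings is identical. The dienophile in both is a three-carbon aldehyde: C8 bears a chlorine atom and the formyl group, and a terminal methylene, C9, is double-bonded to C8. The diene is the furan, a five-membered ring of one oxygen and four carbons. C1 and C7 are both bonded to the oxygen, with C6 and C2 as the inner carbons.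

In both members two bonds form, C1-C9 and C7-C8, and no bond breaks as drawn. C1-C6, C2-C7 and C9-C8 each drop to a single bond, and C6-C2 rises to a double bond. C1 gains the bond to C9, so the changed group sits on an atom that gains a bond.

Each product is bicyclic: a six-membered carbon ring through C1, C6, C2, C7, C8 and C9, with the oxygen bridging C1 and C7. C8 keeps its chlorine atom and formyl group, and C9 is now a methylene between C8 and C1.

All barriers here are electronic energies from one level, B3LYP-D3(BJ)/def2-SVP; the energies in both media rest on the geometries optimised in the gas phase; a gap is called only where it is larger than 1.0 kcal/mol; the two barriers have one kind of zero: the separated molecules.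

In the gas phase, the ethyl member has a barrier of 11.1 kcal/mol and the chloro member one of 12.2 kcal/mol: the ethyl member has the lower one, by 1.1 kcal/mol.

The barriers in a conductor-like polarizable continuum model of acetonitrile are 9.3 kcal/mol for the ethyl member and 11.3 kcal/mol for the chloro member; the gap is 2.0 kcal/mol, and the lower barrier is the ethyl member's.

Going from the gas phase to the conductor-like model of acetonitrile, the barrier of the ethyl member moves by -1.8 kcal/mol, that of the chloro member by -0.9 kcal/mol; the chloro member's barrier less the ethyl member's makes a gap of +1.1 kcal/mol before the change and of +2.0 kcal/mol after, a move of 0.9 kcal/mol.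

Over 3,459 counted pairs, made of 3,704 reactions of this class, a single barrier moves by a median of 0.8 kcal/mol, the gap of a pair by a median of 0.4 kcal/mol, signs left aside; eight of ten gaps keep within 1.0 kcal/mol; the order that is called in the gas phase, in 2,014 pairs, stands in the conductor-like model of acetonitrile in 1,714, is turned round in 3 and is too close to call in 297; the count holds this pair too.

With a further pair of the class in view, the gap in the gas phase carries over to the conductor-like model of acetonitrile as it is, within 1.0 kcal/mol in eight cases of ten; against a gap's 0.4 kcal/mol, a barrier's own median move is 0.8 kcal/mol: twice as much or more; the 1.0 kcal/mol comes from the spread of the gaps' moves and holds nothing of the error of the continuum model.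

For this pair the gap's move is 0.9 kcal/mol: within the 1.0 kcal/mol of eight in ten; the pair's order holds: the ethyl member has the lower barrier in the gas phase and in the conductor-like model of acetonitrile.

How often such an estimate holds was counted on some computed cases of the class; for further cases it may hold less often.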